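What did the forecaster have to go on? It had the drawn structures, the list of bonds that change, the level and the medium; it had no number from the calculation. The reaction is `[CH2:5]=[NH+:3][CH2-:8].[OH+]=[C:7]=[CH-:4]>>O[C:7]1=[CH:4][CH2:5][NH:3][CH2:8]1`. As to names, partner A is `[CH-:4]=[C:7]=[OH+]`, which bears C4 and C7, and partner B is `[CH2:5]=[NH+:3][CH2-:8]`, which bears N3, C5 and C8.

What can anyone read off the drawing? Partner B is a chain of three heavy atoms, with N3 in the middle and a methylene carbon at either end. As drawn, C8 bears the formal negative charge and N3 the positive one. Partner A is drawn with a formal negative charge on C4 and a formal positive charge on the oxygen attached to C7. C5-C4 forms and C8-C7 forms, and so a ring closes. The product `O[C:7]1=[CH:4][CH2:5][NH:3][CH2:8]1` is a ring of five atoms that keeps a double bond between C7 and C4 and carries the hydroxy group on C7.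

How did the forecaster get to the two lengths? The forecaster reasoned that both ends of partner B are plain methylene carbons, so that any difference between the two new bonds should come from partner A. It thought that the hydroxy group would push electrons toward C4 and leave C7 the poorer carbon. The forecaster pictured partner B as a strong nucleophile that should reach for C7 with C8, the end drawn as the carbanion. The contact between C8 and C7 was therefore expected to be clearly the tighter one at the saddle point, and that between C5 and C4 was expected to trail.

How did it get to the barrier and to the look of the saddle point? The forecaster argued that both partners would be rich in electrons, so that the orbital match should be poorer than with an electron-poor reaction partner. That mismatch was expected to push the barrier up somewhat. The forecaster reasoned that the high filled orbital of partner B and the lack of large groups would still keep the climb small. With both new bonds still long and the ring unclosed, the saddle point was expected to look like the two partners and was guessed to be early.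

Where does the optimised saddle point put the carbon atoms? The reacting atoms form a ring of five atoms there, and the motion across the top has a single imaginary frequency of 355i cm-1. The optimised structure has a C5-C4 distance of 2.56 Å at the transition state. For this bond, the forecast of 2.50 Å for C5-C4 was 0.06 Å too short, which counts as a hit. On the other side of the ring stands a C8-C7 distance of 2.43 Å. The forecast of 2.20 Å for C8-C7 was 0.23 Å too short.

How far have the bonds come at that point? A word on definitions is needed: charges are IAO charges and bond orders are Wiberg bond orders in the IAO basis, at B3LYP-D3(BJ)/def2-SVP. By that count, the bond order of C5-C4 at the transition state, 0.19, and that of C8-C7, 0.22, are about the same. As a fraction of the way, the two forming bonds have made 20% of their change in bond order on average at the transition state. On the position of the saddle point along the path: the blind forecast that the transition state would be early holds: this is an early transition state.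

How high is the climb? The convention for the energies is this: the level is ωB97M-V/def2-TZVP//B3LYP-D3(BJ)/def2-SVP in the gas phase and the energies are given in electronic energy, unless something else is named; a barrier is counted from the complex of the two partners. The orbital energies bear on the question of the match, and the gap from the HOMO of partner A to the LUMO of partner B at B3LYP-D3(BJ)/def2-SVP, 6.9 eV, is larger than the gap from the HOMO of partner B to the LUMO of partner A at B3LYP-D3(BJ)/def2-SVP, 4.9 eV. The end of the path lies at a reaction energy in electronic energy between the minima at the two ends of the path at ωB97M-V/def2-TZVP//B3LYP-D3(BJ)/def2-SVP in the gas phase that comes to -83.5 kcal/mol. For the climb itself the calculation finds a barrier in electronic energy above the complex of the two partners at ωB97M-V/def2-TZVP//B3LYP-D3(BJ)/def2-SVP in the gas phase that comes to 12.5 kcal/mol. Against that value, the blind forecast of 9.0 kcal/mol for the barrier in electronic energy above the complex of the two partners at ωB97M-V/def2-TZVP//B3LYP-D3(BJ)/def2-SVP in the gas phase was 3.5 kcal/mol too low.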